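A: On seeing the structures, the forecaster thought of an attack of the enol terminus on the formamide carbon. The starting material is `C/C(=C/O)CN(C)C=O` and the product is `CN1C[C@@]1(C)[C@@H](O)C=O`.

B: Say what the drawings demand, in labels.

A: Here is the labelled reaction: `C/[C:9](C[N:3](C)[CH:2]=O)=[CH:8]/O>>C[C@@:9]1([C@@H:8](O)[CH:2]=O)C[N:3]1C`. C2-C8 forms. N3-C9 forms, and that closes a ring of three atoms out of N3, C9 and the methylene carbon between them. N3-C2 breaks. The formyl group leaves nitrogen and ends up on C8, which keeps its hydroxyl group.

B: And the reasoning toward a barrier?

A: The forecaster reasoned that a formamide would be a reluctant partner for such an attack. It reasoned that closing a three-membered ring in the same step would be costly. The forecaster judged that the methyl group on C9 and the hydroxyl group on C8 would help somewhat, but it thought that neither would remove that cost. The barrier was therefore expected to be high.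

B: Where on the path did it put the transition state?

A: The forecaster judged that the product would lie above the reactant in energy. The forecaster concluded that the transition state should therefore come late and look like the product. Both new bonds were expected to be fairly short there, and the nitrogen-carbon contact was expected to be the longer of the two.

B: Good. Now the geometry, before any energy. What does the saddle point look like?

A: The reacting atoms C2, N3, C9 and C8 form a ring of four atoms. The calculation gives C2-C8 at 1.75 Å and N3-C9 at 1.91 Å and N3-C2 at 1.54 Å at the transition state. For reference, the finished bonds come out as C2-C8 measuring 1.52 Å at the product end of the path and N3-C9 measuring 1.46 Å. The amide bond starts with N3-C2 measuring 1.35 Å at the reactant end of the path.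

B: Lengths are one yardstick. How far have the bonds changed electronically?

A: A word on definitions: the charges are IAO charges and the bond orders are of Wiberg's kind, in the IAO basis, at B3LYP-D3(BJ)/def2-SVP. By that yardstick the calculation gives a C2-C8 bond order of 0.65 at the transition state and an N3-C9 bond order of 0.41. The breaking bond retains an N3-C2 bond order of 0.82. In terms of progress, C2-C8 has covered 67% of the way to its product bond order, while N3-C9 has covered 42% of the way to its product bond order.

B: And the breaking bond against C2-C8?

A: At the transition state, C2-C8 is further along than N3-C2. Over the whole course, along the path N3-C2 lags behind C2-C8.

B: Is there any pause on the way, an intermediate stretch?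

A: According to the calculation, along the path the bonds change in one stage. The overall figure for the saddle point: on average the three forming and breaking bonds stand at 49% of their change in bond order at the transition state. The calculation also gives a synchronicity of 0.81 at the transition state.

B: What moves in the imaginary mode?

A: The calculation finds a single imaginary frequency of 386i cm-1. Within it, of the stretching of the three forming and breaking bonds in the imaginary mode, C2-C8 makes up 53%, and of the stretching of the three forming and breaking bonds in the imaginary mode, N3-C9 makes up 41%.

B: Does C9 change its charge on the way up?

A: The calculation gives C9 with a charge of -0.11 e at the reactant end of the path and then C9 with a charge of 0.17 e at the transition state.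

B: Now the energies. State the convention.

A: As a convention, barriers are counted from the minimum at the reactant end of the path; unless something else is named they are given in electronic energy, in the gas phase, at ωB97M-V/def2-TZVP//B3LYP-D3(BJ)/def2-SVP. The calculation gives a barrier of 70.5 kcal/mol in electronic energy above the minimum at the reactant end of the path at ωB97M-V/def2-TZVP//B3LYP-D3(BJ)/def2-SVP in the gas phase. For the step as a whole it gives a reaction energy of 30.4 kcal/mol in electronic energy between the minima at the two ends of the path at ωB97M-V/def2-TZVP//B3LYP-D3(BJ)/def2-SVP in the gas phase.

B: Then take the forecast item by item. The barrier?

A: On the barrier: the blind forecast of 48.0 kcal/mol for the barrier in electronic energy above the minimum at the reactant end of the path at ωB97M-V/def2-TZVP//B3LYP-D3(BJ)/def2-SVP in the gas phase came out 22.5 kcal/mol too low.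

B: The position of the transition state?

A: On the position: the blind forecast that the transition state would be late does not hold: this is a central transition state.

B: The carbon-carbon distance?

A: On C2-C8: the blind forecast of 2.05 Å for C2-C8 at the transition state came out 0.30 Å too long.

B: And the ring-closing distance?

A: On N3-C9: the forecast of 2.25 Å for N3-C9 came out 0.34 Å too long.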